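What path does the step `CCOC(=O)[C:10](=[O:5])[CH:3]=[C:7]=[O:1].C1C[C:9](=[O:4])C1>>CCOC(=O)[C:10]1=[CH:3][C:7](=[O:1])[O:4][C:9]2(CCC2)[O:5]1` take, and how high is its barrier?

C10 carries the ester group and the carbonyl oxygen O5. It is joined to C3, which bears one hydrogen and links C10 to the ketene carbon C7. C7 in turn is double-bonded to O1. The partner `[O:4]=[C:9]1CCC1` is a ketone in a four-membered ring. Its carbonyl carbon is C9 and its oxygen is O4. As drawn, two bonds form, O5-C9 and C7-O4. In the same step C10-C3 rises to a double bond, O5-C10 drops to a single bond, C3-C7 drops to a single bond and C9-O4 drops to a single bond. The product `CCOC(=O)C1=CC(=O)OC2(CCC2)O1` holds a six-membered ring spiro-fused to the four-membered ring. The step drawn here, read from left to right, is a [4+2] cycloaddition of an alpha-oxoketene with a carbonyl compound to a 1,3-dioxin-4-one.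

The forecaster reasoned that C7 would be the most electrophilic site in the system. It thought the ester group on C10 would add to that effect. The forecaster expected O4 to attack C7 readily. It expected O5-C9 to lag, because O5 would have to add to a carbon that it mistakenly thought would become electrophilic only as O4 donated; a ketone carbon is already electrophilic, and the donation just makes it more so. C9 would also have to pyramidalise. The forecaster concluded that C7-O4 would change before O5-C9, and that the path would run in two stages. It pictured the transition state as central. The forecaster judged that the activated ketene and the four-membered ring would lower the barrier.

Two conventions apply from here on. What follows is electronic energy at B3LYP-D3(BJ)/def2-SVP in the gas phase wherever nothing else is named, with each barrier counted from the complex of the two partners. The bond orders are of Wiberg's kind, in the IAO basis and the charges are IAO charges.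

Now the distances O5-C9 and C7-O4 along the path. 24% into the stretch of the path in which the bonds change, the electronic energy at B3LYP-D3(BJ)/def2-SVP in the gas phase stands at 5.4 kcal/mol above the complex of the two partners; O5-C9 is 2.40 Å long (bond order 0.06), C7-O4 is 2.12 Å long (0.18).

Where does the transition state lie? The transition state lies at 46% of the stretch of the path in which the bonds change. The saddle point gives a barrier of 6.3 kcal/mol in electronic energy above the complex of the two partners at B3LYP-D3(BJ)/def2-SVP in the gas phase. A further calculation gives a barrier of 9.4 kcal/mol in electronic energy above the complex of the two partners at ωB97M-V/def2-TZVP//B3LYP-D3(BJ)/def2-SVP in the gas phase. On the height of the climb, the blind forecast of 13.0 kcal/mol for the barrier in electronic energy above the complex of the two partners at B3LYP-D3(BJ)/def2-SVP in the gas phase was 6.7 kcal/mol too high. The blind forecast that the transition state would be central does not hold: judged by how far the bond changes have come, the transition state is early.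

The same two bonds, O5-C9 and C7-O4, come up again at the next point. 50% into the stretch of the path in which the bonds change, the electronic energy at B3LYP-D3(BJ)/def2-SVP in the gas phase stands at 6.2 kcal/mol above the complex of the two partners; O5-C9 is 2.16 Å long (bond order 0.19), C7-O4 is 1.81 Å long (0.41). The point at 50% of that stretch is not the path's end: its energy stands 26.1 kcal/mol above the minimum at the product end of the path. The whole step carries a -19.9 kcal/mol reaction energy in electronic energy between the minima at the two ends of the path at B3LYP-D3(BJ)/def2-SVP in the gas phase.

Do the two new bonds change together or one after the other? The blind forecast that C7-O4 would change before O5-C9 along the path has the numbers leaning in its favour: they put C7-O4 ahead, though not by enough on every measure for a firm call. The forecast that the path would run in two stages does not hold: the path runs in one stage.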